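The bromo member: `O=[C:1]=[CH:6]Br.Clc1ccccc1[CH:7]=[O:8]>>O=[C:1]1[C@H:6](Br)[C@@H:7](c2ccccc2Cl)[O:8]1`. The fluoro member: `O=[C:1]=[CH:6]F.Clc1ccccc1[CH:7]=[O:8]>>O=[C:1]1[C@@H:6](F)[C@H:7](c2ccccc2Cl)[O:8]1`. Read from left to right, both reactions drawn here are of one class: each is a [2+2] cycloaddition of a ketene with a carbonyl compound to a beta-lactone.

A single atom separates the two reactions: the bromo member carries bromine on C6 of the ketene, and the fluoro member carries fluorine at that position. In each ketene, C1 is the central carbon, double-bonded to its oxygen and to C6, and C6 bears one hydrogen besides the halogen. The partner in both reactions is ortho-chlorobenzaldehyde: its aldehyde carbon C7 carries one hydrogen, is double-bonded to O8 and is attached to a benzene ring, whose chlorine stands on the ring carbon next to the point of attachment. In both members two bonds form: C6-C7 joins the halogen-bearing ketene carbon to the aldehyde carbon, and C1-O8 joins the central ketene carbon to the aldehyde oxygen. C6-C1 drops to a single bond, and C7-O8 drops to a single bond. The varied halogen sits directly on C6, an atom that gains a bond. Each product is a four-membered lactone. Its ring runs through C1, C6, C7 and O8, with the carbonyl oxygen on C1, the halogen on C6 and the ortho-chlorophenyl group on C7.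

One set of geometries, from B3LYP-D3(BJ)/def2-SVP, serves both levels; which barrier is the lower is said only for gaps over 1.0 kcal/mol; both members' barriers are counted from the separated molecules; all barriers here are electronic energies in the gas phase. At B3LYP/def2-SVP one finds a barrier of 14.8 kcal/mol for the bromo member and of 8.8 kcal/mol for the fluoro member; the fluoro member's is the lower by 6.0 kcal/mol. The bromo member comes to a barrier of 10.1 kcal/mol at B3LYP-D3(BJ)/def2-SVP, the fluoro member to one of 4.6 kcal/mol: the two lie 5.5 kcal/mol apart, and the fluoro member has the lower barrier. The barriers move by -4.7 kcal/mol for the bromo member and by -4.2 kcal/mol for the fluoro member between B3LYP/def2-SVP and B3LYP-D3(BJ)/def2-SVP; taken as the fluoro member's barrier less the bromo member's, the gap is -6.0 kcal/mol at B3LYP/def2-SVP and -5.5 kcal/mol at B3LYP-D3(BJ)/def2-SVP, a move of 0.5 kcal/mol. Across 461 counted pairs of 357 reactions in this class, the same change of level moves a barrier by 5.6 kcal/mol in the median and a pair's gap by 0.7 kcal/mol, sizes without sign; eight of ten gaps move by 1.4 kcal/mol or less; counted over the 356 pairs whose gap is called at B3LYP/def2-SVP: the same order at B3LYP-D3(BJ)/def2-SVP in 318, the other order in 1, too close to call in 37; this pair is one of those counted. Should a further pair of this class come up, the gap at B3LYP-D3(BJ)/def2-SVP is usually found within 1.4 kcal/mol of the gap at B3LYP/def2-SVP; a single barrier is another matter: its median move, 5.6 kcal/mol, is at least twice the gap's, 0.7 kcal/mol; none of these numbers says how accurate either level is. For this pair the gap's move is 0.5 kcal/mol: within the 1.4 kcal/mol that covers eight cases of ten; the fluoro member has the lower barrier at B3LYP/def2-SVP and at B3LYP-D3(BJ)/def2-SVP alike: the order holds.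

How often such an estimate holds was counted on some computed cases of the class; for further cases it may hold less often.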